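`N#C[C@H:7]1[CH:4]=[CH:2][CH:6]=[CH:9]1>>N#C[C:7]1=[CH:4][CH:2]=[CH:6][CH2:9]1`

`FC(F)(F)[C@@H:7]1[CH:4]=[CH:2][CH:6]=[CH:9]1>>FC(F)(F)[C:7]1=[CH:4][CH:2]=[CH:6][CH2:9]1`

As drawn, from left to right, either reaction is a [1,5]-sigmatropic hydrogen shift.

Both reactions keep the same ring and the same bond changes. Each starting molecule is a five-membered carbon ring with two carbon-carbon double bonds and one saturated ring carbon, and that saturated carbon carries one hydrogen and one substituent. In the cyano member and the trifluoromethyl member alike, that carbon is C7, its hydrogen is H7, and the double bonds are C4-C2 and C6-C9 as drawn, with C9 joined directly to C7. The bond H7-C9 forms and the bond H7-C7 breaks. C7-C4 and C2-C6 each rise to a double bond; C4-C2 and C6-C9 each drop to a single bond. The one group that changes is the substituent on C7: a cyano group in the cyano member, a trifluoromethyl group in the trifluoromethyl member. It sits directly on C7, an atom that loses its bond to H7. Each product is a ring with the group on the doubly bonded C7, and C9 is a methylene carbon.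

No lower barrier is named where the two lie within 1.0 kcal/mol; the two barriers have one kind of zero: the reactant at its lowest located minimum; no structure is optimised anew for either level: the geometries are those of B3LYP-D3(BJ)/def2-SVP; the numbers compared are electronic energies in the gas phase.

At B3LYP/def2-SVP the barrier is 22.2 kcal/mol for the cyano member and 26.4 kcal/mol for the trifluoromethyl member: the two lie 4.2 kcal/mol apart, and the cyano member has the lower barrier.

At B3LYP-D3(BJ)/def2-SVP one finds a barrier of 22.7 kcal/mol for the cyano member and of 27.1 kcal/mol for the trifluoromethyl member; the gap is 4.4 kcal/mol, and the lower barrier is the cyano member's.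

Going from B3LYP/def2-SVP to B3LYP-D3(BJ)/def2-SVP, the barrier of the cyano member moves by +0.5 kcal/mol, that of the trifluoromethyl member by +0.7 kcal/mol; taken as the trifluoromethyl member's barrier less the cyano member's, the gap is +4.2 kcal/mol at B3LYP/def2-SVP and +4.4 kcal/mol at B3LYP-D3(BJ)/def2-SVP, a move of 0.2 kcal/mol.

Over 146 counted pairs, made of 105 reactions of this class, by size, the median move is 1.9 kcal/mol for a barrier and 0.4 kcal/mol for a gap, and eight gaps of ten move by 0.8 kcal/mol or less; among the 59 pairs with a called gap at B3LYP/def2-SVP the order is the same at B3LYP-D3(BJ)/def2-SVP for 51, the other way round for none and too close to call for 8; this pair is one of those counted.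

When a further pair of the class is taken up, carry the gap over from B3LYP/def2-SVP to B3LYP-D3(BJ)/def2-SVP unchanged and allow 0.8 kcal/mol, which covers eight cases of ten; against a gap's 0.4 kcal/mol, a barrier's own median move is 1.9 kcal/mol: twice as much or more; how true either level is lies outside these numbers.

Worked on this pair: a move of 0.2 kcal/mol, within the 0.8 kcal/mol that eight of ten keep; and the order stands: the lower barrier is the cyano member's at B3LYP/def2-SVP and at B3LYP-D3(BJ)/def2-SVP.

How often such an estimate holds was counted on some computed cases of the class; for further cases it may hold less often.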